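`c1coc(/[CH:1]=[CH:9]/[CH:3]=[CH2:7])c1.O=C[C:5](F)=[CH2:8]`

Two bonds have to be made here, C7-C8 and C1-C5: `c1coc(/[CH:1]=[CH:9]/[CH:3]=[CH2:7])c1.O=C[C:5](F)=[CH2:8]>>O=C[C@:5]1(F)[C@H:1](c2ccco2)[CH:9]=[CH:3][CH2:7][CH2:8]1`. No bond in the drawing has to be broken outright. C7 is the methylene end of `[CH2:7]=[CH:3]/[CH:9]=[CH:1]/c1ccco1`, and C1 is the other end of its chain, bonded to the five-membered ring that holds the oxygen. C8 is the methylene end of `[CH2:8]=[C:5](F)C=O`, and C5 carries the fluorine and the formyl group. The bonds C7-C3, C9-C1 and C8-C5 each drop to a single bond, and C3-C9 rises to a double bond. C1, C9, C3, C7, C8 and C5 make up the six-membered ring of the product.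

The step drawn here, read from left to right, is a Diels-Alder reaction.

The transition state in the calculation is endo, with formyl as the reference group, and s-cis.

How high is the saddle point on this path, and can one number say it? Here the level is ωB97M-V/def2-TZVP//B3LYP-D3(BJ)/def2-SVP in the gas phase, energies are told in electronic energy and a barrier is measured from the separated molecules, save where something else is named. The calculation gives this saddle point a barrier that comes to 15.4 kcal/mol above the separated molecules, in electronic energy at ωB97M-V/def2-TZVP//B3LYP-D3(BJ)/def2-SVP in the gas phase.

What becomes of that number as the bare electronic energy gives way to the other kinds? Zero-point energy is the first addition, and the saddle point then stands at a barrier that comes to 17.2 kcal/mol above the separated molecules, in electronic energy with zero-point energy at ωB97M-V/def2-TZVP//B3LYP-D3(BJ)/def2-SVP in the gas phase.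

The enthalpy of activation is the enthalpy of the transition state minus that of the starting species, each being the electronic energy plus zero-point and thermal energy plus the pressure-volume term. For this step the calculation finds a barrier that comes to 16.5 kcal/mol above the separated molecules, in enthalpy at ωB97M-V/def2-TZVP//B3LYP-D3(BJ)/def2-SVP in the gas phase.

And free energy? The harmonic treatment yields a barrier that comes to 30.2 kcal/mol above the separated molecules, in free energy (harmonic, 1 atm) at ωB97M-V/def2-TZVP//B3LYP-D3(BJ)/def2-SVP in the gas phase. The treatment of the low modes is the next question, and it yields a barrier that comes to 31.1 kcal/mol above the separated molecules, in free energy (low modes after Grimme, 1 atm) at ωB97M-V/def2-TZVP//B3LYP-D3(BJ)/def2-SVP in the gas phase.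

What does the standard state do? With the molar standard state, the harmonic treatment gives a barrier that comes to 28.3 kcal/mol above the separated molecules, in free energy (harmonic, 1 M) at ωB97M-V/def2-TZVP//B3LYP-D3(BJ)/def2-SVP in the gas phase. The low-mode treatment on that same standard state gives a barrier that comes to 29.2 kcal/mol above the separated molecules, in free energy (low modes after Grimme, 1 M) at ωB97M-V/def2-TZVP//B3LYP-D3(BJ)/def2-SVP in the gas phase.

From where is the count taken? Two partners offer two starting points: the separated molecules, or the complex that they form. Counted from that complex, the saddle point stands at a barrier that comes to 17.3 kcal/mol above the complex of the two partners, in electronic energy at ωB97M-V/def2-TZVP//B3LYP-D3(BJ)/def2-SVP in the gas phase. The free-energy count from the complex, on the molar standard state, comes out as a barrier that comes to 21.7 kcal/mol above the complex of the two partners, in free energy (harmonic, 1 M) at ωB97M-V/def2-TZVP//B3LYP-D3(BJ)/def2-SVP in the gas phase.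

How far apart do the two zeros lie? The geometries offer a second view of that gap.

Counted from the complex of the two partners the barrier in electronic energy at B3LYP-D3(BJ)/def2-SVP in the gas phase is 4.0 kcal/mol higher than counted from the separated molecules. Keep basis-set superposition in mind: with a double-zeta basis, partners that sit close use each other's basis functions, so the complex and the saddle point both come out a few kcal/mol too low relative to the separated molecules.

Where does the step lead?

The step ends with a reaction energy of -29.8 kcal/mol between the minima at the two ends of the path, in electronic energy at B3LYP-D3(BJ)/def2-SVP in the gas phase.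

The path closes with a reaction energy of -37.1 kcal/mol between the minima at the two ends of the path, in electronic energy at ωB97M-V/def2-TZVP//B3LYP-D3(BJ)/def2-SVP in the gas phase.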